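The drawn reaction is `C/C(CC/C=C(/C)[CH:6]=[CH2:8])=C\c1occ(c1)C(N1CCN(C)CC1)=O.[N+:7](#[C:3]C1CCCCC1)[O-:1]>>[C@H:6]1([O:1][N:7]=[C:3](C2CCCCC2)[CH2:8]1)/C(C)=C\CC/C(C)=C/c1cc(C(=O)N2CCN(CC2)C)co1`. What can be read from this before any calculation? The substrate carries a furan ring with a carbonyl group joined to a piperazine ring, and a chain of carbon-carbon double bonds ending in the vinyl unit C6 and C8. C8 is a methylene end, and C6 bears the rest of the substrate. In the cyclohexyl nitrile oxide, C3 bears the cyclohexyl ring and is triple-bonded to a positively charged N7, which carries a negatively charged O1. As drawn, the step is a cycloaddition of a nitrile oxide to a terminal alkene. The product holds a new five-membered ring. C8-C3 and C6-O1 are the new bonds, C8-C6 turns into a single bond, and C3-N7 turns into a double bond. The other carbon-carbon double bonds of the substrate are drawn the same on both sides.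

What should somebody expect from that drawing? The forecaster saw the drawings, the changing bonds, the method and the questions, but no number. The forecaster expected carbon-carbon bonding to be ahead of carbon-oxygen bonding. It reasoned that C8 had the largest orbital coefficient at the diene terminus. The forecaster thought that the contact at C6 would stay longer and more electrostatic in character. For the barrier, the forecaster judged nitrile oxides to be reactive dipoles. It reasoned that bending the linear carbon-nitrogen-oxygen unit would cost energy. The forecaster expected conjugation in the diene to lower the barrier slightly. It reasoned that the furan ring and the amide group would hold the dipole by contacts, and that some of this stabilisation would be lost at the reactive geometry.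

What has to be known next is the energy. Counting starts at the partners' complex, in gas-phase electronic energy. The energies and coordinates rest on OrbMol v2, a neural network potential. The potential aims to copy ωB97M-V with def2-TZVPD. A small network trained on like steps at the potential's target DFT level corrected both geometries and energies. What separates the two sides of the drawing? The computation gives an energy of reaction of -43.3 kcal/mol from start to end of the path. And how high is the saddle point? It stands behind a 15.8 kcal/mol barrier. The blind forecast of 15.0 kcal/mol for the barrier proved 0.8 kcal/mol too low. Just one starting conformer and arrangement of the partners was followed.

Energies alone leave the structure of the saddle point open. Charges and Wiberg bond orders are from GFN2-xTB. What do the new bonds look like there? The computed structure has C8-C3 with a bond order of 0.28 at the saddle point and C6-O1 with a bond order of 0.15. Inside the partners, the same structure has C8-C6 with a bond order of 1.64, C3-N7 with a bond order of 2.10 and N7-O1 with a bond order of 1.34. Has charge moved between the partners? The substrate has given up electron density at the saddle point, and the cyclohexyl nitrile oxide has taken up electron density at the transition state.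

Distances remain to be asked about. The product supplies the measure, with C8-C3 measuring 1.50 Å at the path's product end and C6-O1 measuring 1.46 Å at the product end. What separates the carbon atoms at the transition state? The optimised structure has C8-C3 of length 2.14 Å at the saddle point. The guess of 2.21 Å for C8-C3 came out 0.07 Å too long. And the carbon and the oxygen? Here the same structure has C6-O1 at 2.38 Å at the saddle. The forecast of 2.40 Å for C6-O1 turned out 0.02 Å too long.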